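What would a reader make of `C=NC(=O)CCCN` on first sight? The forecaster pictured a four-centre fragmentation with a carbon shift and the loss of a two-carbon piece. It reasoned that a thermal rearrangement through so small a ring should be orbitally disfavoured and should cost a great deal of energy.

What do the drawn structures require? In the labelled reaction `C=N[C:1](=O)[CH2:3][CH2:2][CH2:5]N>>[CH2:3]=[CH2:2].C=N[C:1](=O)[CH2:5]N` the carbonyl carbon is C1, the methylene next to it is C3, then comes C2, and C5 is the methylene that bears the amino group. C3-C1 breaks. C5-C2 breaks. C5-C1 forms. C3-C2 rises to a double bond, so these two carbons end up as `C=C`, and the other product is `C=NC(=O)CN`. The four labelled carbons make up the ring of the transition state.

How did the forecaster arrive at a barrier? The forecaster argued that the electron-poor acyl carbon could accept the migrating carbon. It thought that the amino group could donate into the deficiency arising at its own carbon. The forecaster concluded that such polarisation should bring the barrier somewhat under that of a plain hydrocarbon case, but that the step would remain hard.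

What look did it give the transition state? The forecaster reasoned that two sigma bonds would be given up for one sigma bond and one pi bond, so that the products should lie above the reactant in energy. It inferred that the transition state should therefore be late, with both breaking bonds long. Of the two, it expected the bond from the amino-bearing carbon to be the more stretched.

What geometry does the calculation give? The saddle point shows 1.90 Å for C5-C1 and 1.68 Å for C3-C1 and 2.28 Å for C5-C2 at the transition state.

How far has each bond changed there? In what comes next, by bond order is meant the Wiberg bond order in the IAO basis, by charge the IAO charge, at B3LYP-D3(BJ)/def2-SVP on the data set's geometries. The calculation gives a bond order of 0.54 for C5-C1 at the transition state, a bond order of 0.67 for C3-C1 and a bond order of 0.24 for C5-C2. For the bond that becomes the olefin it gives a bond order of 1.21 for C3-C2. As shares of the whole change, C5-C1 stands at 59% of its change in bond order, C3-C1 stands at 30% of its change in bond order, and C5-C2 stands at 76% of its change in bond order. Over the ring, on average the three forming and breaking bonds stand at 55% of their change in bond order. The calculation also gives a synchronicity of 0.77 at the transition state.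

How high is the barrier? On the convention for the energies: barriers are counted from the reactant as the data set optimised it on its own; unless something else is named they are given in electronic energy, in the gas phase, at B3LYP-D3/TZVP. The energies are the RGD1 data set's own, at B3LYP-D3/TZVP; the set assigned the saddle point to this reaction with a trained classifier and reports no path followed from it at a DFT level; bond orders and charges are ours, at B3LYP-D3(BJ)/def2-SVP on the data set's geometries. The calculation gives a barrier in electronic energy at B3LYP-D3/TZVP in the gas phase (above the reactant as the data set optimised it on its own) that comes to 97.0 kcal/mol. For the balance of the two sides it gives a reaction energy of 26.1 kcal/mol in electronic energy at B3LYP-D3/TZVP in the gas phase (between the molecules of the two sides, each as the data set optimised it on its own). For the back reaction it gives a reverse barrier of 70.9 kcal/mol in electronic energy at B3LYP-D3/TZVP in the gas phase (above the separate products, each as the data set optimised it on its own).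

What became of each item? On the barrier: the blind forecast of 62.0 kcal/mol for the barrier in electronic energy at B3LYP-D3/TZVP in the gas phase (above the reactant as the data set optimised it on its own) lies 35.0 kcal/mol under the calculated value. On the bond to the carbonyl carbon: the blind forecast of 2.10 Å for C3-C1 at the transition state is 0.42 Å longer than the calculated value. On the bond to the amino-bearing carbon: the forecast of 2.20 Å for C5-C2 is 0.08 Å shorter than the calculated value and counts as a hit. On the position of the saddle point: the blind forecast that the transition state would be late does not hold: this is a central transition state.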